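`C[C@H:9]1[O:8][C:3](=O)[C:6]1(O)O`

Two ring bonds have to go: C6-C3 breaks and C9-O8 breaks. In the same step C6-C9 rises to a double bond and C3-O8 rises to a double bond. The reactant `C[C@H:9]1[O:8][C:3](=O)[C:6]1(O)O` is a ring of four atoms as drawn, made up of C9, O8, C3 and C6. C9 carries a methyl group, C3 carries the carbonyl oxygen, and C6 carries two hydroxyl groups. Cutting the two bonds named above splits this ring into two pieces. C9 and C6 stay joined and leave as `C[CH:9]=[C:6](O)O`, in which both hydroxyl groups remain on C6. C3 and O8 stay joined and leave, with the carbonyl oxygen, as `O=[C:3]=[O:8]`. At the saddle point the reacting atoms form a ring of four atoms. The saddle point and the minima on both sides of it were optimised once, and every other level enters as a single point on those structures.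

How high is the climb from the reactant minimum to this saddle point? What energy separates the minima at the two ends of the path? How does each answer depend on the level that is named with it? For the energies, the level is B3LYP-D3(BJ)/def2-SVP in the gas phase and the energies are given in electronic energy, unless something else is named; a barrier is counted from the minimum at the reactant end of the path. The optimisation itself yields a barrier in electronic energy above the minimum at the reactant end of the path at B3LYP-D3(BJ)/def2-SVP in the gas phase that comes to 38.0 kcal/mol. Across the path it finds a reaction energy of -18.7 kcal/mol in electronic energy between the minima at the two ends of the path at B3LYP-D3(BJ)/def2-SVP in the gas phase.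

The next level keeps the basis set and leaves out the dispersion term. It returns a barrier in electronic energy above the minimum at the reactant end of the path at B3LYP/def2-SVP//B3LYP-D3(BJ)/def2-SVP in the gas phase that comes to 38.6 kcal/mol. Set against the level of the geometry, in electronic energy in the gas phase, the change from B3LYP-D3(BJ)/def2-SVP to B3LYP/def2-SVP//B3LYP-D3(BJ)/def2-SVP moves the barrier, counted from the minimum at the reactant end of the path, by 0.7 kcal/mol, which counts as about the same. The ends of the path are then separated by a reaction energy of -19.2 kcal/mol in electronic energy between the minima at the two ends of the path at B3LYP/def2-SVP//B3LYP-D3(BJ)/def2-SVP in the gas phase.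

Two further levels remain. The first of them assigns a barrier in electronic energy above the minimum at the reactant end of the path at M06-2X/def2-TZVP//B3LYP-D3(BJ)/def2-SVP in the gas phase that comes to 43.9 kcal/mol. For this saddle point, in electronic energy in the gas phase, the change from B3LYP-D3(BJ)/def2-SVP to M06-2X/def2-TZVP//B3LYP-D3(BJ)/def2-SVP raises the barrier, counted from the minimum at the reactant end of the path, by 6.0 kcal/mol. The same single points lead to a reaction energy of -18.1 kcal/mol in electronic energy between the minima at the two ends of the path at M06-2X/def2-TZVP//B3LYP-D3(BJ)/def2-SVP in the gas phase.

The remaining level has a barrier in electronic energy above the minimum at the reactant end of the path at ωB97M-V/def2-TZVP//B3LYP-D3(BJ)/def2-SVP in the gas phase that comes to 42.8 kcal/mol. Here, in electronic energy in the gas phase, the change from B3LYP-D3(BJ)/def2-SVP to ωB97M-V/def2-TZVP//B3LYP-D3(BJ)/def2-SVP raises the barrier, counted from the minimum at the reactant end of the path, by 4.8 kcal/mol. Its single points on the two minima come to a reaction energy of -15.5 kcal/mol in electronic energy between the minima at the two ends of the path at ωB97M-V/def2-TZVP//B3LYP-D3(BJ)/def2-SVP in the gas phase.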